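Six atoms make up the ring in which the bonds change at the saddle point of this step: `c1ccc(O/[CH:3]=[CH:9]/[CH:7]=[CH2:5])cc1.FC(F)[CH:1]=[O:6]>>FC(F)[C@H:1]1[C@@H:3](Oc2ccccc2)[CH:9]=[CH:7][CH2:5][O:6]1`. The step drawn here, read from left to right, is a hetero-Diels-Alder reaction of a diene with a heterodienophile.

What do the drawn structures demand? C3 carries the phenoxy group and C1 carries the difluoromethyl group. Two bonds form, C3-C1 and C5-O6. C1-O6 drops to a single bond, C3-C9 and C7-C5 drop to single bonds, and C9-C7 rises to a double bond.

Where do the geometries come from? The saddle point, which is endo, and the minima on both sides were optimised at B3LYP-D3(BJ)/def2-SVP in gas phase. Every other level in this text is a single point on those geometries. Here the level is B3LYP-D3(BJ)/def2-SVP in the gas phase, energies are told in electronic energy and a barrier is measured from the separated molecules, save where something else is named.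

What happens to the barrier at B3LYP/def2-SVP, and what happens at PBE0-D3(BJ)/def2-TZVP? The name of the first level differs from that of the geometry's own level by the dispersion term. In the calculation, at B3LYP-D3(BJ)/def2-SVP, in electronic energy, the D3(BJ) dispersion term lowers the barrier, counted from the separated molecules, by 9.2 kcal/mol. The second level carries another functional and another basis set. As computed, with B3LYP-D3(BJ)/def2-SVP as the reference, PBE0-D3(BJ)/def2-TZVP//B3LYP-D3(BJ)/def2-SVP gives a barrier, counted from the separated molecules, that is 2.1 kcal/mol higher, in electronic energy in the gas phase.

How high is the barrier at each of the three levels? On the computed surface, keeping the structures of the saddle point and of the minima on both sides as B3LYP-D3(BJ)/def2-SVP gave them, the barrier in electronic energy above the separated molecules in the gas phase is 15.8 kcal/mol at B3LYP-D3(BJ)/def2-SVP, 25.0 kcal/mol at B3LYP/def2-SVP and 17.9 kcal/mol at PBE0-D3(BJ)/def2-TZVP.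

What separates the two ends of the step, the relaxed reactants and the relaxed product? Taking the levels in the same order, the computed step shows a -29.7 kcal/mol reaction energy between the separate, relaxed molecules of the two sides, in electronic energy at B3LYP-D3(BJ)/def2-SVP in the gas phase. Beside it stands a -22.2 kcal/mol reaction energy between the separate, relaxed molecules of the two sides, in electronic energy at B3LYP/def2-SVP//B3LYP-D3(BJ)/def2-SVP in the gas phase. The third value is a -31.7 kcal/mol reaction energy between the separate, relaxed molecules of the two sides, in electronic energy at PBE0-D3(BJ)/def2-TZVP//B3LYP-D3(BJ)/def2-SVP in the gas phase.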